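Bonds to make and break in `FC(F)(F)/[CH:1]=[CH:8]/COC/[CH:5]=[CH:2]/[CH:9]=[CH2:4]>>FC(F)(F)[C@H:1]1[CH2:4][CH:9]=[CH:2][C@H:5]2COC[C@@H:8]21`: C4-C1 and C5-C8 form, and the other changes are changes of bond order. As drawn, from left to right, this step is an intramolecular Diels-Alder reaction.

Note to self: walk the chain of `[CH2:4]=[CH:9]/[CH:2]=[CH:5]/COC/[CH:8]=[CH:1]/C(F)(F)F` from the vinyl end, because one molecule carries both reacting parts. C4 is a methylene end, double-bonded to C9. C9 is singly bonded to C2, and C2 is double-bonded to C5. That run of four carbons, C4, C9, C2, C5, is the diene, with C4 and C5 as its two termini. C9 and C2 each carry one hydrogen and no substituent. C5 carries one hydrogen and the tether. The tether has three atoms: a methylene, an ether oxygen and a second methylene. It ends on C8, and C8 is double-bonded to C1. This pair is the dienophile. C8 carries one hydrogen and the tether; C1 carries one hydrogen and the trifluoromethyl group.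

Now the changes, bond by bond. C4 and C1 join in a new bond, and C5 and C8 join in a new bond. C4-C9 drops to a single bond, C2-C5 drops to a single bond, and C1-C8 drops to a single bond. C9-C2 rises to a double bond.

What is new in `FC(F)(F)[C@H:1]1[CH2:4][CH:9]=[CH:2][C@H:5]2COC[C@@H:8]21` is a six-membered carbocycle, C1, C4, C9, C2, C5, C8, with its one double bond at C9-C2. Fused to it at C5-C8 is a five-membered ring made of those two carbons, the two tether methylenes and the oxygen. C1, C5 and C8 are drawn as stereocentres, and C1 keeps the trifluoromethyl group.

Counted from the reactant at its lowest located minimum; in this class one molecule passes through the saddle point; all at B3LYP-D3(BJ)/def2-SVP, geometries and harmonic frequencies too, as an ideal gas at 298.15 K and 1 atm. Added here are the changes in zero-point energy and thermal enthalpy and the entropy term, which is minus the temperature times the change in entropy. The barrier goes from 21.5 kcal/mol in electronic energy to 26.0 kcal/mol in free energy: by +4.5 kcal/mol. One molecule keeps its translation and nearly all its rotation: the entropy term alone comes to +5.0 kcal/mol. 338 reactions of the class are counted: their median correction is +4.1 kcal/mol, and four of five run from +2.8 kcal/mol to +5.1 kcal/mol; here it lies inside that range. What to try on a further reaction of the class: add 4.1 kcal/mol, allow a margin of 1.3 kcal/mol; at least four cases in five stayed inside that. 21.5 kcal/mol plus 4.1 kcal/mol makes 25.6 kcal/mol; computed: 26.0 kcal/mol; the gap, 0.4 kcal/mol, lies inside the margin.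

How often such an estimate holds was counted on some computed cases of the class; for further cases it may hold less often.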